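A: Start with what the forecaster could see: the open compound `[CH2:1]=[C:2](C)[C:8](=[CH2:7])O`, the ring compound `CC1=C(O)CC1`, the list of bonds that change, and the method. No energy, no length, no bond order of the calculation was shown to it.

B: And what can anyone read off the drawing?

A: The chain runs C1, C2, C8, C7, with methylene groups at both ends. C2 bears the methyl group and C8 the hydroxy group. C7-C1 forms, so a four-membered carbon ring closes. C2-C1 drops to a single bond, and C8-C7 drops to a single bond. C8-C2 rises to a double bond.

B: How did the forecaster get from there to a barrier?

A: The forecaster reasoned that the two substituents stand on the inner carbons and would do nothing for the bond between the ends. It thought that the closed isomer should lie above the open one. The forecaster argued that the reverse opening is itself slow, and that the closure would cost that climb with the reaction energy on top.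

B: And the look of the transition state?

A: The forecaster inferred a late one, since it expected the step to cost energy. For the distance between the ends, the forecaster assumed that the small ring would force them close together.

B: Then to the calculation. Which convention applies to the energies?

A: For all that follows, the level is M06-2X/def2-TZVP//B3LYP-D3(BJ)/def2-SVP in the gas phase and the energies are given in electronic energy, unless something else is named; a barrier is counted from the minimum at the reactant end of the path. The closure of `C=C(C)C(=C)O` has a barrier in electronic energy above the minimum at the reactant end of the path at M06-2X/def2-TZVP//B3LYP-D3(BJ)/def2-SVP in the gas phase that comes to 44.4 kcal/mol. On this height, the blind forecast of 45.0 kcal/mol for the barrier in electronic energy above the minimum at the reactant end of the path at M06-2X/def2-TZVP//B3LYP-D3(BJ)/def2-SVP in the gas phase lies 0.6 kcal/mol over the calculated value and counts as a hit.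

B: Where does the path end in energy?

A: The computed path has a reaction energy of 6.1 kcal/mol in electronic energy between the minima at the two ends of the path at M06-2X/def2-TZVP//B3LYP-D3(BJ)/def2-SVP in the gas phase.

B: What is the separation of the two methylene carbons at the saddle point?

A: The optimised structure, whose reacting atoms form a ring of four, has C7-C1 at 2.17 Å at the transition state. The forecast of 2.12 Å for C7-C1 is 0.05 Å shorter than the calculated value and counts as a hit. The finished ring has C7-C1 at 1.57 Å at the product end of the path.

B: How far have the bonds come at that point?

A: A word on definitions: bond orders are Wiberg bond orders in the IAO basis and charges are IAO charges, at B3LYP-D3(BJ)/def2-SVP. The new bond shows a C7-C1 bond order of 0.61 at the transition state, and the inner bond shows a C8-C2 bond order of 1.46. The two outer bonds of the chain show a C8-C7 bond order of 1.32 and a C2-C1 bond order of 1.34. In terms of progress, C7-C1 has made 59% of its change in bond order, and along the path the bonds change in one stage.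

B: Which position on the path does that give the transition state?

A: Regarding its position, the blind forecast that the transition state would be late does not hold: this is a central transition state.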